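Which carbon of `C[C:9]#[CH:6]` ends up on the oxygen of `CC/[N+:4]([O-:8])=[CH:1]/c1ccccc1`? For anyone making this ring, that decides where the methyl group sits in the product.

Read the nitrone as drawn: C1 carries the phenyl ring and one hydrogen and is double-bonded to N4, N4 carries the ethyl group, and O8 hangs on N4 with the negative charge. The alkyne has two different ends: C9 carries the methyl group, and C6 carries a hydrogen. Join the two molecules at both ends and a five-membered ring closes, made of C1, N4, O8 and the two alkyne carbons.

There are two ways to do that. On the path called substituted carbon at carbon, `CC/[N+:4]([O-:8])=[CH:1]/c1ccccc1.C[C:9]#[CH:6]>>CC[N:4]1[O:8][CH:6]=[C:9](C)[C@@H:1]1c1ccccc1`, C1-C9 forms and O8-C6 forms, and the product is `CC[N:4]1[O:8][CH:6]=[C:9](C)[C@@H:1]1c1ccccc1`. In that ring the methyl-bearing C9 is bonded to C1, and C6 with its hydrogen is bonded to O8. On the path called substituted carbon at oxygen, C1-C6 forms and O8-C9 forms, and the product is `CC[N:4]1[O:8][C:9](C)=[CH:6][C@H:1]1c1ccccc1`, with the methyl-bearing C9 bonded to O8 and C6 bonded to C1. On each path two bonds form and C1-N4 drops to a single bond. The two products are isomers, each with a double bond between C6 and C9.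

A note on terms for the transition states: the charges are IAO charges and the bond orders are of Wiberg's kind, in the IAO basis, at B3LYP-D3(BJ)/def2-SVP. Three things are open. How far have the new bonds come at each transition state? What barrier does each path have from the common starting point? And where do the two transition states differ?

Take the path with C1-C9 forming. At its saddle point the reacting atoms form a ring of five atoms, and the optimised structure has lengths of 2.23 Å for C1-C9 and 2.03 Å for O8-C6 at the transition state of the substituted carbon at carbon path. Are these two bonds in step? At the transition state of the substituted carbon at carbon path, O8-C6 and C1-C9 are about equally far along.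

Now the path with C1-C6 forming. Its reacting atoms also form a ring of five atoms, and the optimised structure has lengths of 2.14 Å for C1-C6 and 2.10 Å for O8-C9 at the transition state of the substituted carbon at oxygen path. How far along its path does each saddle point stand? The transition state is early in both paths.

Now the energies. What follows is electronic energy at ωB97M-V/def2-TZVP on geometries from B3LYP-D3(BJ)/def2-SVP in the gas phase, with each barrier counted from the separated molecules, wherever nothing else is named. Side by side, from the substituted carbon at carbon path to the substituted carbon at oxygen path the barrier in electronic energy above the separated molecules at ωB97M-V/def2-TZVP//B3LYP-D3(BJ)/def2-SVP in the gas phase goes down by 1.8 kcal/mol, from 19.3 kcal/mol to 17.5 kcal/mol. The substituted carbon at oxygen path is favoured over the substituted carbon at carbon path, of the paths computed. The two isomeric products have energies of their own: the reaction energy in electronic energy between the separate, relaxed molecules of the two sides at ωB97M-V/def2-TZVP//B3LYP-D3(BJ)/def2-SVP in the gas phase on the substituted carbon at oxygen path, -46.7 kcal/mol, is lower than that on the substituted carbon at carbon path, -44.2 kcal/mol.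

What differs at the saddle points? The charges on the reacting atoms can be laid next to each other. Start at the nitrone carbon: the charge on C1 at the transition state of the substituted carbon at carbon path, -0.04 e, and that at the transition state of the substituted carbon at oxygen path, -0.03 e, are about the same. Then the oxygen: the charge on O8 at the transition state of the substituted carbon at oxygen path, -0.44 e, is more negative than that at the transition state of the substituted carbon at carbon path, -0.41 e. The alkyne carbons come next, one path at a time. With C1-C9 forming, the optimised structure shows C9 with a charge of -0.08 e at the transition state of the substituted carbon at carbon path and C6 with a charge of -0.16 e. With C1-C6 forming, it shows C6 with a charge of -0.28 e at the transition state of the substituted carbon at oxygen path and C9 with a charge of 0.05 e.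

Last comes a second pair of barriers: the barrier in electronic energy above the separated molecules at B3LYP-D3(BJ)/def2-SVP in the gas phase on the substituted carbon at carbon path, 15.2 kcal/mol, is higher than that on the substituted carbon at oxygen path, 13.5 kcal/mol.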